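`CC(C)C[C@@:3]1(C)[CH:5]=[CH:8][CH2:1][S:7]1(=O)=O>>CC(C)C/[C:3](C)=[CH:5]/[CH:8]=[CH2:1].O=[S:7]=O`

`C[C@@:3]1(c2ccc(Cl)cc2)[CH:5]=[CH:8][CH2:1][S:7]1(=O)=O>>C/[C:3](c1ccc(Cl)cc1)=[CH:5]\[CH:8]=[CH2:1].O=[S:7]=O`

Read from left to right, both reactions drawn here are of one class: each is a cheletropic loss of sulfur dioxide from a 3-sulfolene to a diene.

Common to both reactions are the ring, the methyl group on C3 and the bonds that change. Each reactant is a five-membered ring of four carbons and one sulfur. Around that ring, the sulfur atom S7, which carries two oxygen atoms, is bonded to C3 and to the methylene carbon C1; C1 is bonded to C8, C8 is double-bonded to C5, and C5 is bonded to C3. In the isobutyl member and the 4-chlorophenyl member alike, C3-S7 breaks and C1-S7 breaks, and no new bond joins atoms that were apart. Within the carbon chain that remains, C3-C5 rises to a double bond, C8-C1 rises to a double bond, and C5-C8 drops to a single bond. The one group that is changed stands directly on C3, a reacting atom that loses its bond to S7: the isobutyl member carries an isobutyl group there, joined through its methylene carbon, and the 4-chlorophenyl member carries a 4-chlorophenyl group, joined through a ring carbon. C3 holds four different substituents in each reactant. The products are sulfur dioxide, made up of S7 and its two oxygen atoms, and a diene whose four-carbon chain runs C1, C8, C5, C3, with the methyl group and the changed group both on the terminal carbon C3.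

Each structure is the one optimised in the gas phase, with the solvent model added by a single-point calculation; the zero of both barriers is the reactant at its lowest located minimum; every barrier below is an electronic energy at B3LYP-D3(BJ)/def2-SVP; which barrier is the lower is said only for gaps over 1.0 kcal/mol. In the gas phase the calculation gives 22.5 kcal/mol for the isobutyl member and 17.7 kcal/mol for the 4-chlorophenyl member: the two lie 4.8 kcal/mol apart, and the 4-chlorophenyl member has the lower barrier. In a conductor-like polarizable continuum model of acetonitrile the barrier is 22.8 kcal/mol for the isobutyl member and 18.9 kcal/mol for the 4-chlorophenyl member: the two lie 3.9 kcal/mol apart, and the 4-chlorophenyl member has the lower barrier. The isobutyl member's barrier moves by +0.3 kcal/mol from the gas phase to the conductor-like model of acetonitrile, the 4-chlorophenyl member's by +1.2 kcal/mol; taken as the 4-chlorophenyl member's barrier less the isobutyl member's, the gap is -4.8 kcal/mol in the gas phase and -3.9 kcal/mol in the conductor-like model of acetonitrile, a move of 0.9 kcal/mol. With 397 pairs of 293 reactions of this class counted, the median size of a barrier's move is 0.9 kcal/mol, that of a gap's move 0.7 kcal/mol; 1.5 kcal/mol or less is the move of eight gaps in ten; among the 225 pairs with a called gap in the gas phase the order is the same in the conductor-like model of acetonitrile for 173, the other way round for 1 and too close to call for 51; the count takes in this pair too. Turning to a further pair of the class, what the gap is in the gas phase serves as the estimate in the conductor-like model of acetonitrile, and eight of ten stay within 1.5 kcal/mol of that; a barrier by itself moves by 0.9 kcal/mol in the median, more than a gap (0.7 kcal/mol) but less than twice as far; these numbers are on the change of medium alone, not on how true the continuum model is. With 0.9 kcal/mol, the move of this pair's gap lies within the allowance of 1.5 kcal/mol; the order of the two holds, with the 4-chlorophenyl member the lower in the gas phase as in the conductor-like model of acetonitrile.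

How often such an estimate holds was counted on some computed cases of the class; for further cases it may hold less often.

Outside that comparison, on the same geometries, the more reliable ωB97M-V/def2-TZVP gives gas-phase barriers of 36.0 kcal/mol for the isobutyl member and 32.3 kcal/mol for the 4-chlorophenyl member.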